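What sits at the reacting atoms in `O=[N+]([O-])c1cccc([C:6]#[CH:9])c1.C1CO[BH:4]O1>>O=[N+]([O-])c1cccc([C:6](=[CH2:9])[B:4]2OCCO2)c1`? In the alkyne `[CH:9]#[C:6]c1cccc([N+](=O)[O-])c1`, C9 is the terminal carbon and carries one hydrogen, while C6 is bonded to a benzene ring. That ring also bears a nitro group, meta to the alkyne, drawn with a positively charged nitrogen and one negatively charged oxygen. In `[BH:4]1OCCO1`, B4 carries the hydrogen H4 and two oxygen atoms.

As drawn, from left to right, this step is a hydroboration of an alkyne by a free monomeric borane, boron and hydrogen adding to one side over four centres.

What is the second molecule? It is a five-membered ring of one boron atom, two oxygen atoms and two methylene carbons. Each oxygen links the boron to one methylene carbon, and the two methylene carbons are bonded to each other.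

Which bonds are new on the product side, and which are gone? C6-B4 and C9-H4 are the new bonds. B4-H4 is lost, as H4 passes from B4 to C9. C6-C9 is drawn as a triple bond in the alkyne and as a double bond in the product.

What does each reacting atom carry in the product `[CH2:9]=[C:6]([B:4]1OCCO1)c1cccc([N+](=O)[O-])c1`? C6 bears the nitro-substituted benzene ring, B4 and the double bond to C9. Boron has therefore gone to the ring-bearing carbon of the alkyne, and H4 to its terminal carbon. C9 is now a methylene end, with the former H4 beside the hydrogen that it carried in the alkyne. B4 is bonded to C6 and to its two ring oxygens.

All energies are electronic energies in the gas phase; reaction energies are differences between the separate, relaxed molecules of the two sides; both levels are run on one set of geometries, from B3LYP-D3(BJ)/def2-SVP.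

At B3LYP-D3(BJ)/def2-SVP this step's reaction energy is -52.7 kcal/mol; at ωB97M-V/def2-TZVP it is -49.4 kcal/mol; the shift is +3.3 kcal/mol.

For this class (155 counted steps), the shift has a median of +3.7 kcal/mol, eight of ten from +2.9 kcal/mol to +4.3 kcal/mol; this step is among those counted and lies inside that span.

Given a further step of the class, the estimate of the reaction energy at ωB97M-V/def2-TZVP is the value at B3LYP-D3(BJ)/def2-SVP plus 3.7 kcal/mol, allowing 0.8 kcal/mol, that span's farthest reach from its median; that margin is on the change of level alone.

For this step the rule yields -52.7 kcal/mol plus 3.7 kcal/mol, that is -49.0 kcal/mol, against -49.4 kcal/mol at ωB97M-V/def2-TZVP; the difference, 0.4 kcal/mol, is inside the margin; the rule aside, 3.3 kcal/mol separates the value at B3LYP-D3(BJ)/def2-SVP from the value at ωB97M-V/def2-TZVP.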